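Let's open with the frontier orbitals of the two molecules in this reaction: `COc1c[nH:5][c:7](=[O:1])cn1.[OH2:8]>>COc1c[n:5][c:7]([OH:1])cn1.[OH2:8]`. Partner A is `COc1c[nH:5][c:7](=[O:1])cn1`, which bears O1, H5, N5 and C7, and partner B is `[OH2:8]`, which bears O8 and H8. What does each partner bring to the encounter? Partner A has the HOMO of partner A at -6.1 eV at B3LYP-D3(BJ)/ma-def2-SVP (with p functions on hydrogen) and the LUMO of partner A at -2.2 eV at B3LYP-D3(BJ)/ma-def2-SVP (with p functions on hydrogen). Partner B has the HOMO of partner B at -8.8 eV at B3LYP-D3(BJ)/ma-def2-SVP (with p functions on hydrogen) and the LUMO of partner B at 1.2 eV at B3LYP-D3(BJ)/ma-def2-SVP (with p functions on hydrogen). So which filled orbital faces which empty one across the narrower gap? The gap from the HOMO of partner B to the LUMO of partner A at B3LYP-D3(BJ)/ma-def2-SVP (with p functions on hydrogen), 6.6 eV, is smaller than the gap from the HOMO of partner A to the LUMO of partner B at B3LYP-D3(BJ)/ma-def2-SVP (with p functions on hydrogen), 7.3 eV.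

Now put the orbitals aside and read the drawing with me. As drawn, from left to right, this step is a tautomerisation by a 1,3-proton shift over one relay molecule.

You can count the changes yourself. Two bonds form, H5-O8 and O1-H8, and two break, H5-N5 and O8-H8. C7-O1 drops to a single bond. The ring has six atoms, two of them nitrogen, and N5 is bonded directly to C7. A methoxy group stands on another ring carbon, away from the atoms that react. So what should you ask? Do all four bonds change in a single event, or does the path pass through an intermediate? And how far has each bond come at the top?

The calculation answers the first question plainly: the path runs in one stage. The saddle point has a single imaginary frequency of 1521i cm-1 and lengths of 1.19 Å for H5-O8 and 1.29 Å for O1-H8 and 1.32 Å for H5-N5 and 1.16 Å for O8-H8 at the transition state. How far along are these bonds? For that you need the terms: bond orders are Wiberg bond orders in the IAO basis and charges are IAO charges, at B3LYP-D3(BJ)/ma-def2-SVP (with p functions on hydrogen). Take the two bonds to H5: H5-O8 has made 55% of its change in bond order at the transition state, and H5-N5 has made 54% of its change in bond order. Now the two bonds to H8: O1-H8 has made 44% of its change in bond order, and O8-H8 has made 42% of its change in bond order. Along the path O1-H8 and O8-H8 change together. Where does that place the top of the path? The four forming and breaking bonds have made 49% of their change in bond order on average at the transition state, and the saddle point is central.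

What happens to the charge on the relay oxygen? O8 carries -0.76 e on O8 at the reactant end of the path and -0.67 e on O8 at the transition state.

Now for the energies: energies are given in electronic energy at ωB97M-V/def2-TZVP//B3LYP-D3(BJ)/ma-def2-SVP (with p functions on hydrogen) in a conductor-like polarizable continuum model of water, unless something else is named, and a barrier is counted from the complex of the two partners; the geometries were optimised in that medium too. How high is the climb? The calculation gives a barrier of 14.4 kcal/mol at ωB97M-V/def2-TZVP//B3LYP-D3(BJ)/ma-def2-SVP (with p functions on hydrogen) in a conductor-like polarizable continuum model of water, in electronic energy, above the complex of the two partners. And what does it cost to bend each partner into shape? Here, the electronic distortion energy of partner A at B3LYP-D3(BJ)/ma-def2-SVP (with p functions on hydrogen) in a conductor-like polarizable continuum model of water, 31.6 kcal/mol, is larger than that of partner B, 15.9 kcal/mol. Finally, where does the step end? The path closes with a -1.8 kcal/mol reaction energy at ωB97M-V/def2-TZVP//B3LYP-D3(BJ)/ma-def2-SVP (with p functions on hydrogen) in a conductor-like polarizable continuum model of water, in electronic energy, between the minima at the two ends of the path.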